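What stands on the reacting atoms of `c12sc(NC(c3ccc(C(NC[C:7]#[CH:4])=O)cc3)=O)nc2ccc(OC)c1.[N-:6]=[N+:1]=[N:2]Cc1ccc(F)cc1>>c1cc(cc2sc(NC(c3ccc(cc3)C(NC[c:7]3[cH:4][n:6][n:1][n:2]3Cc3ccc(cc3)F)=O)=O)nc12)OC`? In the substrate, C4 is the alkyne terminus and bears one hydrogen, while C7 carries a methylene group joined to an amide nitrogen. In the fluorobenzyl azide, N2 bears the fluorobenzyl group, N1 is the central nitrogen with the formal positive charge, and N6 is the terminal nitrogen with the formal negative charge.

Which bonds are involved? The drawing shows a cycloaddition of an azide to a terminal alkyne that gives the 1,5-triazole. Two bonds form, C4-N6 and C7-N2. In the reactants, C4-C7 is drawn as a triple bond, and N2-N1 and N1-N6 are drawn as double bonds. The product carries a new five-membered ring.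

What should the barrier be, and how should the two forming bonds compare? The forecaster saw the drawings, the bonds that change, the method and what was asked, and no number. The forecaster judged that neither partner was strongly activated. It reasoned that the barrier would mainly reflect the cost of bending the azide and the alkyne. It thought that the partners would lose some of their contact in the compact transition state, and it expected a slightly higher barrier for that reason. The forecaster expected C4-N6 to be the shorter forming bond because the alkyne terminus was unhindered and the azide end exposed. It reasoned that C7-N2 would pair two substituted atoms, so that bond should be the longer. OrbMol v2 (a neural network potential) supplied energies and coordinates. The potential mimics ωB97M-V/def2-TZVPD. Energies and geometries both include a correction from a small network taught on similar steps at the potential's target DFT level.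

How far apart do the forming bonds stand at the saddle point? The computed structure has C4-N6 measuring 2.11 Å and C7-N2 at 2.16 Å at the transition state. The guess of 2.04 Å for C4-N6 ended up 0.07 Å too short. As for the bond at N2, the forecast of 2.24 Å for C7-N2 turned out 0.08 Å too long.

How much bonding do these atom pairs show? Bond orders (Wiberg) and charges are those of GFN2-xTB. The calculation assigns C4-N6 with a bond order of 0.29 in the transition state and C7-N2 with a bond order of 0.23. The alkyne and azide bonds appear as C4-C7 with a bond order of 2.58, N2-N1 with a bond order of 1.48 and N1-N6 with a bond order of 2.05.

Which partner gives electrons? The substrate has given up electron density at the transition state, and the fluorobenzyl azide has taken up electron density at the saddle point.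

How high is the saddle point? Values are gas-phase electronic energy, measured from the partners' complex. In the calculation, the step has a 22.6 kcal/mol barrier. The blind guess of 23.0 kcal/mol for the barrier was 0.4 kcal/mol too high. The start is one located arrangement of the partners, in one conformer, which need not be the lowest.

And what of the product side? For the whole step, the calculation gives an energy of reaction of -71.6 kcal/mol from the first minimum to the last.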